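`CC(C)(C)[c:9]1[n:2][n:8][cH:5][n:1][n:6]1.C[C:7]#[CH:4]>>CC(C)(C)[C@:9]12[N:2]=[N:8][C@H:5]([N:1]=[N:6]1)[C:7](C)=[CH:4]2`

`Br[c:9]1[n:2][n:8][cH:5][n:1][n:6]1.C[C:7]#[CH:4]>>C[C:7]1=[CH:4][C@:9]2(Br)[N:2]=[N:8][C@H:5]1[N:1]=[N:6]2`

The two reactions drawn here belong to one class: read from left to right, each is a Diels-Alder reaction of an azine with an alkyne.

In the tert-butyl member and the bromo member alike, the alkyne is propyne, which carries a methyl group on C7 and a hydrogen atom on C4. The azine in each is a six-membered ring of four nitrogen atoms and two carbon atoms. Its ring runs from C9 through N2, N8, C5, N1 and N6 back to C9, so each of the two ring carbons lies between two nitrogen atoms. Two bonds form in both reactions, C9-C4 and C5-C7, and no bond breaks as drawn. C4-C7, a triple bond in propyne, is a double bond in the product. Within the ring, C9-N2, C9-N6, N1-C5 and N8-C5 drop to single bonds, while N2-N8 and N6-N1 rise to double bonds. The one group that is changed stands on C9, an atom that gains a bond: the tert-butyl member has a tert-butyl group there, and the bromo member has a bromine atom. C5 carries a hydrogen atom in both. Each product is bicyclic, with C9 and C5 as its bridgehead atoms. Three two-atom bridges link them: C4-C7, N2-N8 and N6-N1.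

The numbers compared are electronic energies in the gas phase; no structure is optimised anew for either level: the geometries are those of B3LYP-D3(BJ)/def2-SVP; either member's barrier starts from the separated molecules; gaps of 1.0 kcal/mol or less are left uncalled.

The tert-butyl member's barrier stands at 23.2 kcal/mol and the bromo member's at 21.5 kcal/mol at B3LYP/def2-SVP; the bromo member's is the lower by 1.7 kcal/mol.

The barriers at B3LYP-D3(BJ)/def2-SVP are 14.1 kcal/mol for the tert-butyl member and 13.5 kcal/mol for the bromo member; the gap, 0.6 kcal/mol, is too close to call.

From B3LYP/def2-SVP to B3LYP-D3(BJ)/def2-SVP the tert-butyl member's barrier moves by -9.1 kcal/mol and the bromo member's by -8.0 kcal/mol; the bromo member's barrier less the tert-butyl member's makes a gap of -1.7 kcal/mol before the change and of -0.6 kcal/mol after, a move of 1.1 kcal/mol.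

Among 50 counted pairs that 50 reactions of the class form, the sizes of the moves have these medians: 8.0 kcal/mol for a barrier, 0.9 kcal/mol for a gap; for eight of ten gaps the move is 1.2 kcal/mol or less; the order that is called at B3LYP/def2-SVP, in 28 pairs, stands at B3LYP-D3(BJ)/def2-SVP in 15, is turned round in none and is too close to call in 13; this pair is one of those counted.

For a further pair of this class, the gap at B3LYP/def2-SVP carries over to B3LYP-D3(BJ)/def2-SVP as it is, within 1.2 kcal/mol in eight cases of ten; a barrier by itself moves by 8.0 kcal/mol in the median, at least twice as far as a gap (0.9 kcal/mol); none of these numbers says how accurate either level is.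

This pair's gap moves by 1.1 kcal/mol, within the allowance of 1.2 kcal/mol; and the order that is called at B3LYP/def2-SVP cannot be called at B3LYP-D3(BJ)/def2-SVP.

How often such an estimate holds was counted on some computed cases of the class; for further cases it may hold less often.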